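The ring of `CCO[C:1]1=[CH:10][CH2:12][CH2:9][CH:7]=[C:8]1C` has six atoms. An ethoxy group sits on C1 and a methyl group on C8, and these two carbons are neighbours. C1 carries a double bond to C10, and C8 carries a double bond to C7. The other two ring atoms, C12 and C9, are joined to each other and each holds two hydrogens; C12 stands next to C10 and C9 next to C7. That places the ethoxy group two ring bonds from C12 and the methyl group two ring bonds from C9. The partner `[CH:4]#[CH:3]` is a triple bond between C3 and C4, with one hydrogen on each carbon.

As drawn, with labels, the whole change is `CCO[C:1]1=[CH:10][CH2:12][CH2:9][CH:7]=[C:8]1C.[CH:4]#[CH:3]>>CCO[c:1]1[cH:10][cH:12][cH:9][cH:7][c:8]1C.[CH2:4]=[CH2:3]`. As drawn, from left to right, this step is a transfer of two hydrogens from a cyclohexadiene to an alkyne, drawn as one step. One hydrogen of each ring pair moves: H12 leaves C12 for C4, and H9 leaves C9 for C3. Two bonds form, H12-C4 and H9-C3, and two break, H12-C12 and C9-H9. In `CCOc1ccccc1C` the ethoxy and methyl groups stay on their ring atoms, and in `[CH2:4]=[CH2:3]` C3 and C4 hold two hydrogens each.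

Now the calculation comes in. The level is B3LYP-D3(BJ)/def2-SVP in the gas phase, the energies are given in electronic energy and a barrier is counted from the complex of the two partners, unless something else is named. Bond orders are Wiberg bond orders in the IAO basis and charges are IAO charges.

With four bonds in play across two molecules, where on the path does the transition state lie? The transition state is reached at 49% of the stretch of the path in which the bonds change. Early or late is judged here by the bond orders: on average the four forming and breaking bonds have come 34% of their way at the transition state (early under 40%, late over 60%), which makes it early; the place on the way, in per cent of the stretch, is a second measure.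

How high is that transition state? The path carries a 28.0 kcal/mol barrier in electronic energy above the complex of the two partners at B3LYP-D3(BJ)/def2-SVP in the gas phase. Beside it stands a 37.9 kcal/mol barrier in electronic energy above the complex of the two partners at ωB97M-V/def2-TZVP//B3LYP-D3(BJ)/def2-SVP in the gas phase.

The two hydrogens travel between separate pairs of carbons, C12 to C4 and C9 to C3. Do the two forming bonds change together or one after the other? Along the path H12-C4 and H9-C3 change together. And the two breaking bonds, do they change together or one after the other? Along the path H12-C12 and C9-H9 change together. How do H12-C12 and C9-H9 compare at the transition state? At the transition state, H12-C12 and C9-H9 are about equally far along. The path has a single stage.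

Follow H12 between C12 and C4 and H9 between C9 and C3 along the path. 51% of the way along the stretch of the path in which the bonds change, the electronic energy at B3LYP-D3(BJ)/def2-SVP in the gas phase lies 27.7 kcal/mol above the complex of the two partners; H12-C4 measures 1.48 Å (bond order 0.36), H9-C3 measures 1.49 Å (0.35), H12-C12 measures 1.28 Å (0.56), C9-H9 measures 1.28 Å (0.57).

Read H12-C4, H9-C3, H12-C12 and C9-H9 once again at the next point. 93% of the way along that stretch, the energy lies at -27.4 kcal/mol; H12-C4 measures 1.09 Å (bond order 0.89), H9-C3 measures 1.09 Å (0.89), H12-C12 measures 1.80 Å (0.06), C9-H9 measures 1.81 Å (0.06).

The point at 93% of that stretch is not the path's end: its energy stands 27.1 kcal/mol above the minimum at the product end of the path. The calculation assigns the step a -54.5 kcal/mol reaction energy in electronic energy between the minima at the two ends of the path at B3LYP-D3(BJ)/def2-SVP in the gas phase.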